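Look at the groups around the reacting atoms in this reaction: `CC(C)[C:11]1=[CH:10][CH2:4][CH:2]=[C:3](C)[CH2:1]1>>CC(C)[c:11]1[cH:10][cH:4][cH:2][c:3](C)[cH:1]1.[H][H]`. The step drawn here, read from left to right, is a loss of dihydrogen from a cyclohexa-1,4-diene to an arene.

Which atoms react? The reactant is a six-membered carbon ring, and it holds two methylene carbons, C1 and C4. Each of them gives up one hydrogen, H1 from C1 and H4 from C4, and keeps its other hydrogen. Nothing but hydrogen sits on either carbon, so the groups to look for stand next door. What flanks C1? On one side lies C11, which bears the isopropyl group, and on the other lies C3, which bears the methyl group. And what flanks C4? Its neighbours are C10 and C2, and each of these carries one hydrogen and no other group.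

Now trace the bonds. C11-C10 and C2-C3 are the two double bonds of the diene as drawn, kept apart by C1 on one side of the ring and by C4 on the other. Which bonds break? C1-H1 and H4-C4 break, and H4-H1 forms, the one new bond of the step, which leaves dihydrogen as a molecule of its own. No carbon-carbon bond of the ring breaks. C4-C2, C4-C10, C3-C1 and C1-C11, all single as drawn in the diene, gain double-bond character. What is new in the product? A benzene ring, in which C11-C10 and C2-C3 are ring bonds of the arene, C1 and C4 each bear one hydrogen, and the isopropyl and methyl groups stay on C11 and C3.

On geometries from B3LYP-D3(BJ)/def2-SVP throughout: electronic energies in the gas phase, with barriers from the reactant at its lowest located minimum. At B3LYP-D3(BJ)/def2-SVP this step's barrier is 46.2 kcal/mol, at ωB97M-V/def2-TZVP 50.0 kcal/mol: a move by +3.8 kcal/mol. The class's own record, 83 steps computed alike: a median move of +3.6 kcal/mol, eight of ten from +3.2 kcal/mol to +4.0 kcal/mol: this step lies inside that span. The barrier at B3LYP-D3(BJ)/def2-SVP with the class's median added came within 0.4 kcal/mol of the barrier at ωB97M-V/def2-TZVP in eight of ten or more of these steps: allow for as much on a next step of the class. For this step too the sum came within the allowance: 49.8 kcal/mol, 0.2 kcal/mol from its barrier at ωB97M-V/def2-TZVP; without the median added the miss is 3.8 kcal/mol; this step is itself among the 83 steps counted.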